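Which groups sit on the reacting atoms of `C=C[C:5]#[N+:3][O-:1].C[C:2](C)=[CH:4]C=O>>C=C[C:5]1=[N:3][O:1][C@@H:4](C=O)[C:2]1(C)C`? On the left stands the nitrile oxide `C=C[C:5]#[N+:3][O-:1]`. Its carbon, C5, bears a vinyl group and is triply bonded to N3. N3 carries the formal positive charge and is singly bonded to O1, which carries the formal negative charge. Neither N3 nor O1 bears any other group. Beside it stands the alkene `C[C:2](C)=[CH:4]C=O`, whose double bond joins C2 and C4. C2 bears two methyl groups and no hydrogen. C4 bears one hydrogen and an aldehyde group.

The step drawn here, read from left to right, is a 1,3-dipolar cycloaddition of a nitrile oxide to an alkene.

Which bonds form? There are two, and each links one molecule to the other. C5-C2 forms between the carbon of the nitrile oxide and the carbon with the two methyl groups. O1-C4 forms between the oxygen of the nitrile oxide and the carbon with the aldehyde group.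

What becomes of the bonds already there? C5-N3 drops to a double bond, and C2-C4 drops to a single bond. N3-O1 is drawn as a single bond on both sides. The formal charges on N3 and O1 are absent from the product as drawn. No atom leaves, and every atom of the two molecules ends up in the one product.

What does that product look like? The structure `C=C[C:5]1=[N:3][O:1][C@@H:4](C=O)[C:2]1(C)C` holds a ring of five atoms, running from C5 to N3, O1, C4 and C2 and back to C5. The vinyl group stays on C5, now a ring atom. C2 has four carbon neighbours: its two methyl groups, C5 and C4. C4 is bonded to O1, C2, its hydrogen and the carbon of the aldehyde group, and it is drawn as a stereocentre with one configuration.

What shape do the reacting atoms take at the transition state? There O1, N3, C5, C2 and C4 form a ring of five atoms, and the carbonyl of the aldehyde group is s-cis to the reacting C2-C4 double bond.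

A bond's progress is the share made of its change in Wiberg bond order from end to end of the path; the energies, electronic, in the gas phase, at B3LYP-D3(BJ)/def2-SVP, count from the complex of the two partners.

20.9 kcal/mol up to the saddle point, -23.7 kcal/mol from end to end of the path.

The saddle point in numbers: C5-C2 2.13 Å (bond order 0.36) and O1-C4 2.34 Å (bond order 0.20).

29%: so far, on the mean, the two forming bonds have come at the saddle point; over 1,461 steps of the class, computed alike, the median is 26%, and the middle eight tenths run from 21% to 31%: this step lies inside that span.

Up to a reaction energy of -34.6 kcal/mol, their median, these steps make up the more downhill half, with saddle points at a median of 24%; the other half at 29%: in this class the bonds have come less far at the saddle points of the more downhill steps; this step is of the less downhill half.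

Three classes, computed alike and ordered by their median reaction energies, each with that median and, behind it, the median of how far the bonds have come at its saddle points: this step's class, 1,461 steps: -34.6 kcal/mol, 26%; a Wolff rearrangement, 90 steps: -23.2 kcal/mol, 40%; a Cope rearrangement, 509 steps: -2.0 kcal/mol, 49%.

On a next step of this step's class allow for 5 points to either side of the class's median: eight of ten or more of its steps lie within that; less far the more downhill that next step is. On the same geometries the more reliable ωB97M-V/def2-TZVP gives this step a reaction energy of -35.7 kcal/mol. At ωB97M-V/def2-TZVP the median reaction energy for this step's class would be about -45 kcal/mol in place of -34.6 kcal/mol. At ωB97M-V/def2-TZVP the median reaction energy for the Wolff rearrangement would be about -33 kcal/mol in place of -23.2 kcal/mol.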